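How much energy does this one step cost? I start from the drawing: `Fc1ccc([C:8]#[N+:10][N-:2][C:3]2=[C:7]([CH3:9])CCC2)cc1>>Fc1ccc(/[CH:8]=[N:10]/[N:2]=[C:3]2/CCC[C:7]2=[CH2:9])cc1`. The step drawn here, read from left to right, is a [1,6] shift of hydrogen from a methyl group, cis to the dipole on the far carbon of the vinyl group, to the nitrile carbon of an N-vinyl nitrile imine, giving an azine. This shift is one of two rival steps of this nitrile imine, and this calculation does not show it to beat the other, ring closure to a 4H-pyrazole.

I read the left side atom by atom. C8 carries the fluorophenyl ring and stands in a triple bond to N10, which bears the formal positive charge. N2 bears the formal negative charge and is bonded to C3. C3 is double-bonded to C7. C7 carries the methyl group, whose carbon is C9, and H9 is one of its hydrogens. The carbocycle on the left has five atoms.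

Now I list the changes. One bond forms, H9-C8. One bond breaks, H9-C9. Around them the drawing rearranges. C9-C7 is single on the left and double on the right. C7-C3 is double on the left and single on the right. C3-N2 is single on the left and double on the right. N10-C8 is triple on the left and double on the right. I commit to that reading.

Three questions remain. Where does H9 stand at the saddle point? How far has each of its two bonds come? What are the other bonds doing there?

I take the geometry. The optimised structure puts H9 at 1.38 Å for H9-C8 and 1.35 Å for H9-C9 at the transition state. For scale, I set beside these an H9-C9 distance of 1.10 Å at the reactant end of the path and an H9-C8 distance of 1.10 Å at the product end of the path.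

Now I count progress, and for that I note that charges are IAO charges and bond orders are Wiberg bond orders in the IAO basis, at B3LYP-D3(BJ)/def2-SVP. H9-C8 has made 47% of its change in bond order at the transition state, and H9-C9 has made 49% of its change in bond order. H9-C9 and H9-C8 are about equally far along at the transition state.

The carbon and nitrogen frame comes next. At the transition state I find C9-C7 with a bond order of 1.28 at the transition state, C3-N2 with a bond order of 1.30 and C7-C3 with a bond order of 1.46. Toward the nitrile carbon I find N10-C8 with a bond order of 1.88 and N2-N10 with a bond order of 1.38.

Where on the path does this structure stand? The saddle point is central, and the path has a single stage.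

Does H9 change its charge on the way across? I put 0.13 e on H9 at the reactant end of the path beside 0.12 e on H9 at the transition state.

Now the energy. Unless something else is named, an energy here is an electronic energy with zero-point energy at B3LYP-D3(BJ)/def2-TZVP on geometries from B3LYP-D3(BJ)/def2-SVP in the gas phase and a barrier is counted from the minimum at the reactant end of the path. The calculation gives a barrier of 20.3 kcal/mol above the minimum at the reactant end of the path, in electronic energy with zero-point energy at B3LYP-D3(BJ)/def2-TZVP//B3LYP-D3(BJ)/def2-SVP in the gas phase. Where does the step end? I close it with a reaction energy that comes to -24.7 kcal/mol between the minima at the two ends of the path, in electronic energy with zero-point energy at B3LYP-D3(BJ)/def2-TZVP//B3LYP-D3(BJ)/def2-SVP in the gas phase.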